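Which bonds have to be made and broken in `O=C(C(F)(F)F)/[CH:5]=[CH:9]/[CH:6]=[CH:2]\[CH:4]=[C:8]=[O:3]>>O=C(C(F)(F)F)[C@H:5]1[C:8](=[O:3])[CH:4]=[CH:2][CH:6]=[CH:9]1`?

As drawn, from left to right, this step is a six-electron ring closure of a dienylketene to a cyclohexa-2,4-dienone.

The bond to make is C8-C5, a new bond that closes the ring. Nothing has to be broken outright; the remaining work lies in the bonds of the chain between those two atoms. The reactant is an open chain of six carbons. At one end stands C8, the central carbon of the ketene, which is double-bonded to O3 and to C4 and carries no hydrogen. At the other end stands C5, which carries one hydrogen and a carbonyl group bearing a trifluoromethyl group. The chain's double bond C9-C5 is drawn trans, and C2-C6 is drawn cis. On the way to the product, C8-C4, C2-C6 and C9-C5 each drop to a single bond, while C4-C2 and C6-C9 each rise to a double bond. The product has a six-membered ring of C5, C8, C4, C2, C6 and C9. In that ring C8 is a ketone carbon, and C5 is a stereocentre with four single bonds.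

The zero of every barrier is the minimum at the reactant end of the path; no structure was relaxed in a solvent model: each such model acts on the gas-phase geometries as they are; all barriers rest on electronic energies from B3LYP-D3(BJ)/def2-SVP. This step's barrier stands at 6.0 kcal/mol in the gas phase and at 5.7 kcal/mol in a conductor-like polarizable continuum model of acetonitrile: a change of -0.3 kcal/mol. With 67 steps of this class counted, eight of ten shifts lie from -0.5 kcal/mol to -0.1 kcal/mol, around a median of -0.4 kcal/mol; this step, itself counted, lies within that span. Where a further step of this class comes in, the estimate of the barrier in the conductor-like model of acetonitrile is the value in the gas phase less 0.4 kcal/mol; the margin that goes with the estimate is 0.3 kcal/mol, the farthest that the span runs from its median; the margin speaks of the shift alone and leaves open whether the continuum model is right; more than half of the median shift is margin here (0.3 kcal/mol of 0.4 kcal/mol): the direction carries to a further step, the size much less so. For the step at hand, 6.0 kcal/mol less 0.4 kcal/mol gives 5.6 kcal/mol; computed in the conductor-like model of acetonitrile, the barrier is 5.7 kcal/mol; the two lie 0.1 kcal/mol apart, inside the margin; with nothing taken off the gap would be 0.3 kcal/mol.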